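The trimethylsilyl member: `O=C1CC[N+:6](=[CH2:1])[N-:9]1.C[Si](C)(C)[C:3]#[CH:5]>>C[Si](C)(C)[C:3]1=[CH:5][N:9]2C(=O)CC[N:6]2[CH2:1]1`. The 4-fluorophenyl member: `O=C1CC[N+:6](=[CH2:1])[N-:9]1.Fc1ccc([C:3]#[CH:5])cc1>>O=C1CC[N:6]2[CH2:1][C:3](c3ccc(F)cc3)=[CH:5][N:9]12`.

One class holds both reactions shown: taken from left to right as drawn, either one is a 1,3-dipolar cycloaddition of an azomethine imine to an alkyne.

Same in both: the left-hand side holds the azomethine imine, a five-membered ring of N6, N9, a carbonyl carbon and two methylene carbons. N6 carries the positive formal charge and a double bond to the exocyclic methylene carbon C1. N9 carries the negative formal charge and is bonded to the carbonyl carbon. Beside this molecule stands a terminal alkyne, with C3 triple-bonded to C5 and a hydrogen on C5.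

The right-hand side of each reaction is one neutral bicyclic molecule. It has two bonds that the left-hand side lacks: C1-C3 and N9-C5. These close a second five-membered ring of C1, C3, C5, N9 and N6, which shares N6 and N9 with the original ring. C1-N6 drops to a single bond, and C3-C5 drops to a double bond. Both formal charges are gone.

The changed group is the substituent on C3. The trimethylsilyl member has its group bonded there through silicon. The 4-fluorophenyl member has its group bonded there through a ring carbon, with the fluorine para to that carbon and further off. On the left-hand side the group sits on the alkyne carbon C3; on the right-hand side it sits on C3 as a double-bond carbon of the second ring. On both sides that is an atom whose bonds change.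

Only the kind of energy changes; level and medium stay B3LYP-D3(BJ)/def2-SVP and the gas phase; structures are not part of the comparison: reactants and products are those of B3LYP-D3(BJ)/def2-SVP, and so are the harmonic frequencies; reaction energies are ranked with their signs, the more negative being the lower, and not ranked at 1.0 kcal/mol or less apart; both reaction energies are defined alike: the difference between the separate, relaxed molecules of the two sides, with the left-hand side subtracted; the conditions behind a free energy are an ideal gas at 1 atm for each molecule, and 298.15 K; two molecules end as one in both reactions: translation and rotation are given up for vibration, a loss of entropy that the free energy counts and the electronic energy does not.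

In electronic energy the reaction energy of the trimethylsilyl member is -56.1 kcal/mol and that of the 4-fluorophenyl member -61.9 kcal/mol, so that the 4-fluorophenyl member lies 5.8 kcal/mol lower.

The reaction energies in free energy are -38.5 kcal/mol (the trimethylsilyl member) and -44.0 kcal/mol (the 4-fluorophenyl member); the two differ by 5.5 kcal/mol, with the 4-fluorophenyl member the lower.

The 4-fluorophenyl member's reaction energy less the trimethylsilyl member's equals the energy of an exchange on paper, in which the 4-fluorophenyl member's reaction runs forwards and the trimethylsilyl member's backwards.

The trimethylsilyl member's reaction energy shifts by +17.6 kcal/mol between electronic energy and free energy; the 4-fluorophenyl member's shifts by +17.9 kcal/mol; that takes the difference from -5.8 kcal/mol to -5.5 kcal/mol: a change of 0.3 kcal/mol.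

The count for this class covers 263 pairs built from 257 reactions: one reaction energy shifts by 18.0 kcal/mol and a pair's difference by 0.5 kcal/mol (median sizes); in eight pairs out of ten the difference changes by 1.0 kcal/mol at most; 197 pairs can be ranked in electronic energy, and in free energy the ranking is unchanged in 194, reversed in none and lost, as too close, in 3; the pairs counted for the class include this pair.

If a further pair from the class is to be judged, carry the difference in electronic energy over unchanged; eight times out of ten the difference in free energy lies within 1.0 kcal/mol of that; in 194 of the 197 ranked pairs the lower member stays the same; one reaction energy alone shifts by 18.0 kcal/mol in the median, at least double the 0.5 kcal/mol of a difference; whether the harmonic treatment is right in itself, these counts do not say.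

Held against that rule, this pair's difference changes by 0.3 kcal/mol, within the rule's 1.0 kcal/mol; the 4-fluorophenyl member stays the lower member, in electronic energy and in free energy.

How often such an estimate holds was counted on some computed cases of the class; for further cases it may hold less often.

With the geometries unchanged, a better level, ωB97M-V/def2-TZVP, gives electronic reaction energies of -53.1 kcal/mol for the trimethylsilyl member and -59.0 kcal/mol for the 4-fluorophenyl member.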